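`Cl[C:8]#[N+:9][O-:5].CC[CH:6]=[S:1]`

Five atoms make up the ring in which the bonds change, C8, N9 and O5 from one molecule and C6 and S1 from the other: `Cl[C:8]#[N+:9][O-:5].CC[CH:6]=[S:1]>>CC[C@H:6]1[O:5][N:9]=[C:8](Cl)[S:1]1`. The step drawn here, read from left to right, is a 1,3-dipolar cycloaddition of a nitrile oxide to a thiocarbonyl group. On the left stand two molecules. The first, `[O-:5][N+:9]#[C:8]Cl`, is the nitrile oxide, with chlorine on C8, a triple bond C8-N9, a formal plus charge on N9 and a formal minus charge on O5. The second, `CC[CH:6]=[S:1]`, is a thioaldehyde, with a double bond S1-C6; C6 carries an ethyl group and one hydrogen. On the right stands one molecule, `CC[C@H:6]1[O:5][N:9]=[C:8](Cl)[S:1]1`, a neutral five-membered ring with a single stereocentre at C6, drawn as one configuration. Two bonds are new: C8-S1 joins the sulfur to the chlorine-bearing carbon, and O5-C6 joins the oxygen to the ethyl-bearing carbon. No connection between two atoms is lost outright. S1-C6 drops to a single bond, and C8-N9 is a double bond on the right. The formal charges on N9 and O5 are gone. Both reaction energies are differences between the separate, relaxed molecules of the two sides, product side less reactant side; throughout this class two molecules become one; a single level serves throughout, B3LYP-D3(BJ)/def2-SVP in the gas phase, for geometries and harmonic frequencies too. A correction of +3.5 kcal/mol leads from this step's reaction energy of -51.0 kcal/mol in electronic energy to -47.5 kcal/mol with zero-point energy. The correction is a change in zero-point energy, the energy that every vibration keeps even at absolute zero: two molecules end as one, so free motion has turned into further vibrations, and the product side holds more zero-point energy. Across all classes, over 22,029 computed steps in which two molecules become one (none larger than 28 non-hydrogen atoms), +4.5 kcal/mol is the median correction, and from +3.4 kcal/mol to +5.6 kcal/mol lie four in five; without a class to go by, the estimate is the electronic reaction energy plus 4.5 kcal/mol, give or take 1.1 kcal/mol. That margin comes from the classes counted, most of them cycloadditions, and holds less often outside them. The 71 steps counted for this class have their median correction at +3.1 kcal/mol, and four in five of the corrections lie between +2.5 kcal/mol and +4.1 kcal/mol; this step's own correction lies inside that range. For a further step of the class: add 3.1 kcal/mol to its electronic reaction energy to obtain the one with zero-point energy; margin 1.0 kcal/mol (how far that range reaches from its median); both margins are on the correction between the two kinds of energy, neither on the level's own error. On this step the coarser rule gives -46.5 kcal/mol against -47.5 kcal/mol computed: 1.0 kcal/mol apart, inside the coarser rule's margin of 1.1 kcal/mol. By the class's rule the estimate is -51.0 kcal/mol plus 3.1 kcal/mol, or -47.9 kcal/mol: a gap of 0.4 kcal/mol to the computed -47.5 kcal/mol, inside that rule's margin of 1.0 kcal/mol; the nearer estimate is the class's. B3LYP-D3(BJ)/def2-SVP puts this step's electronic reaction energy too high: on the same geometries ωB97M-V/def2-TZVP gives -58.5 kcal/mol.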